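`CO/[CH:7]=[CH:8]/[CH:9]=[CH:1]/C.FC[CH:3]=[O:6]`

Let us begin with what the board shows. C7 carries a methoxy group and C1 carries a methyl group, at the two ends of the carbon chain C7, C8, C9, C1. C3 is the aldehyde carbon, bonded to O6 and carrying a fluoromethyl group. We write the step out: `CO/[CH:7]=[CH:8]/[CH:9]=[CH:1]/C.FC[CH:3]=[O:6]>>CO[C@@H:7]1[CH:8]=[CH:9][C@H:1](C)[C@@H:3](CF)[O:6]1`. The step drawn here, read from left to right, is a hetero-Diels-Alder reaction of a diene with a heterodienophile. Reading the drawing, C1-C3 and C7-O6 form. C9-C8 rises to a double bond, while C8-C7, C1-C9 and C3-O6 each drop to a single bond. The product has a six-membered ring.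

How high should the climb be? The forecaster reasoned that the methoxy group would make the diene a very good donor, and that the fluoromethyl group would make the aldehyde a better partner than a plain alkyl aldehyde. The forecaster judged that an aldehyde would be a poor dienophile next to an activated alkene, and that no catalyst or acid would be there to help. It expected a further cost from a carbon-carbon bond forming between two already substituted carbons. For the whole step, the forecaster reasoned that pi bonds would be traded for sigma bonds and a new ring. It expected a clearly downhill step, though less so than with an all-carbon partner.

At the saddle point the reacting atoms form a ring of six atoms, and the shape is exo. Now we need a convention for the numbers. Unless something else is named, barriers are counted from the separated molecules and given in electronic energy, in the gas phase, at ωB97M-V/def2-TZVP//B3LYP-D3(BJ)/def2-SVP. The calculation places this saddle point at a barrier that comes to 19.9 kcal/mol above the separated molecules, in electronic energy at ωB97M-V/def2-TZVP//B3LYP-D3(BJ)/def2-SVP in the gas phase. The blind forecast of 22.0 kcal/mol for the barrier in electronic energy above the separated molecules at ωB97M-V/def2-TZVP//B3LYP-D3(BJ)/def2-SVP in the gas phase turned out 2.1 kcal/mol too high.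

We now walk along the kinds of energy. The next entry on our board is a barrier that comes to 22.3 kcal/mol above the separated molecules, in electronic energy with zero-point energy at ωB97M-V/def2-TZVP//B3LYP-D3(BJ)/def2-SVP in the gas phase. The enthalpy of activation is the difference in enthalpy between the saddle point and the starting molecules at constant pressure. Here we write a barrier that comes to 21.3 kcal/mol above the separated molecules, in enthalpy at ωB97M-V/def2-TZVP//B3LYP-D3(BJ)/def2-SVP in the gas phase. Free energy then brings a barrier that comes to 35.4 kcal/mol above the separated molecules, in free energy (harmonic, 1 atm) at ωB97M-V/def2-TZVP//B3LYP-D3(BJ)/def2-SVP in the gas phase. Beside it goes a barrier that comes to 36.0 kcal/mol above the separated molecules, in free energy (low modes after Grimme, 1 atm) at ωB97M-V/def2-TZVP//B3LYP-D3(BJ)/def2-SVP in the gas phase. Changing the standard state gives a barrier that comes to 33.5 kcal/mol above the separated molecules, in free energy (harmonic, 1 M) at ωB97M-V/def2-TZVP//B3LYP-D3(BJ)/def2-SVP in the gas phase. The row closes with a barrier that comes to 34.1 kcal/mol above the separated molecules, in free energy (low modes after Grimme, 1 M) at ωB97M-V/def2-TZVP//B3LYP-D3(BJ)/def2-SVP in the gas phase.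

Now the level of theory. One set of structures, the saddle point and the minima on both sides as optimised at B3LYP-D3(BJ)/def2-SVP, gives a barrier in electronic energy above the separated molecules in the gas phase of 13.7 kcal/mol at B3LYP-D3(BJ)/def2-SVP, 16.3 kcal/mol at M06-2X/6-31G(d), 19.9 kcal/mol at ωB97X-D/6-311+G(d,p), 21.8 kcal/mol at ωB97X-D/def2-TZVP and 19.9 kcal/mol at ωB97M-V/def2-TZVP. We note the gaps one at a time. With B3LYP-D3(BJ)/def2-SVP as the reference, M06-2X/6-31G(d)//B3LYP-D3(BJ)/def2-SVP gives a barrier, counted from the separated molecules, that is 2.6 kcal/mol higher, in electronic energy in the gas phase. Next, with B3LYP-D3(BJ)/def2-SVP as the reference, ωB97X-D/6-311+G(d,p)//B3LYP-D3(BJ)/def2-SVP gives a barrier, counted from the separated molecules, that is 6.2 kcal/mol higher, in electronic energy in the gas phase. And with B3LYP-D3(BJ)/def2-SVP as the reference, ωB97X-D/def2-TZVP//B3LYP-D3(BJ)/def2-SVP gives a barrier, counted from the separated molecules, that is 8.1 kcal/mol higher, in electronic energy in the gas phase.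

The continuum media come last on our board. Going from the gas phase to a conductor-like polarizable continuum model of toluene at B3LYP-D3(BJ)/def2-SVP, in electronic energy, moves the barrier, counted from the separated molecules, by 0.7 kcal/mol: the two values count as about the same. Beside that entry, going from the gas phase to the SMD (solvation model based on density) continuum model of toluene at B3LYP-D3(BJ)/def2-SVP, in electronic energy, raises the barrier, counted from the separated molecules, by 1.3 kcal/mol. Moving along, going from the gas phase to a conductor-like polarizable continuum model of acetonitrile at B3LYP-D3(BJ)/def2-SVP, in electronic energy, raises the barrier, counted from the separated molecules, by 1.3 kcal/mol. And going from the gas phase to the SMD (solvation model based on density) continuum model of acetonitrile at B3LYP-D3(BJ)/def2-SVP, in electronic energy, raises the barrier, counted from the separated molecules, by 1.7 kcal/mol.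

Where does the step lead? The path ends in a -21.8 kcal/mol reaction energy between the minima at the two ends of the path, in electronic energy at B3LYP-D3(BJ)/def2-SVP in the gas phase. We also write a -25.3 kcal/mol reaction energy between the minima at the two ends of the path, in electronic energy at ωB97M-V/def2-TZVP//B3LYP-D3(BJ)/def2-SVP in the gas phase. The last entry is a -31.9 kcal/mol reaction energy between the separate, relaxed molecules of the two sides, in electronic energy at ωB97M-V/def2-TZVP//B3LYP-D3(BJ)/def2-SVP in the gas phase. The blind forecast of -18.0 kcal/mol for the reaction energy in electronic energy between the separate, relaxed molecules of the two sides at ωB97M-V/def2-TZVP//B3LYP-D3(BJ)/def2-SVP in the gas phase turned out 13.9 kcal/mol too high.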